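The question is how high the barrier of this step is, and how its value moves with the starting point of the count, the level of theory and the medium.

The reaction as drawn is `C[B-:1](C)([CH2:7][CH:5]=[CH2:3])[NH+:4]=[CH2:6]>>C[B:1](C)[NH:4][CH2:6][CH2:3][CH:5]=[CH2:7]`. Boron B1 carries two methyl groups, N4 and the allyl group, which is bound through its methylene C7. N4 is double-bonded to the methylene C6, and the allyl group ends in the methylene C3. As drawn, B1 bears a formal negative charge and N4 a formal positive charge, while the drawn product has no formal charges. Reading the two sides against each other, C3-C6 forms, C7-B1 breaks, C5-C7 rises to a double bond, and C3-C5 and N4-C6 each drop to a single bond. As drawn, from left to right, this step is a transfer of the allyl group from boron to the imine carbon within the adduct of an allylborane with an imine, over a ring of six, giving an aminoborane.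

The forecaster reasoned that the charge separation in the reactant would be costly. It expected the rearrangement to relieve that cost directly. It reasoned that a carbon-carbon bond and a boron-nitrogen bond with pi character would replace a boron-carbon bond and a weak carbon-nitrogen pi bond, and it expected a strongly downhill step. The forecaster reasoned that C6 would be strongly electrophilic and C3 a good nucleophile, and it thought the tether through B1 and N4 would hold them within reach. It pictured the chair as a relaxed transition state, and it expected little charge to build up.

Energies are given in electronic energy at ωB97M-V/def2-TZVP//B3LYP-D3(BJ)/def2-SVP in the gas phase, unless something else is named, and a barrier is counted from the reactant at its lowest located minimum. The calculation finds a barrier of 4.3 kcal/mol in electronic energy above the reactant at its lowest located minimum at ωB97M-V/def2-TZVP//B3LYP-D3(BJ)/def2-SVP in the gas phase. The blind forecast of 12.0 kcal/mol for the barrier in electronic energy above the reactant at its lowest located minimum at ωB97M-V/def2-TZVP//B3LYP-D3(BJ)/def2-SVP in the gas phase came out 7.7 kcal/mol too high.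

The count can also start at the minimum at the reactant end of the path. From there the step has a barrier of 4.3 kcal/mol in electronic energy above the minimum at the reactant end of the path at ωB97M-V/def2-TZVP//B3LYP-D3(BJ)/def2-SVP in the gas phase.

Then comes the level of theory. Keeping the structures of the saddle point and of the minima on both sides as B3LYP-D3(BJ)/def2-SVP gave them, the barrier in electronic energy above the reactant at its lowest located minimum in the gas phase is 2.0 kcal/mol at B3LYP-D3(BJ)/def2-SVP, 1.5 kcal/mol at B3LYP-D3(BJ)/6-31G(d), 4.3 kcal/mol at ωB97X-D/def2-TZVP and 4.3 kcal/mol at ωB97M-V/def2-TZVP. Taking the shifts one at a time, set against B3LYP-D3(BJ)/def2-SVP, B3LYP-D3(BJ)/6-31G(d)//B3LYP-D3(BJ)/def2-SVP moves the barrier, counted from the reactant at its lowest located minimum, by 0.5 kcal/mol, which counts as about the same, both in electronic energy in the gas phase. Then, with another functional and basis set, set against B3LYP-D3(BJ)/def2-SVP, ωB97X-D/def2-TZVP//B3LYP-D3(BJ)/def2-SVP raises the barrier, counted from the reactant at its lowest located minimum, by 2.3 kcal/mol, both in electronic energy in the gas phase.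

Last come the continuum solvents. Going from the gas phase to a conductor-like polarizable continuum model of acetonitrile at B3LYP-D3(BJ)/def2-SVP, in electronic energy, raises the barrier, counted from the reactant at its lowest located minimum, by 1.7 kcal/mol, and going from the gas phase to the SMD (solvation model based on density) continuum model of acetonitrile at B3LYP-D3(BJ)/def2-SVP, in electronic energy, raises the barrier, counted from the reactant at its lowest located minimum, by 1.9 kcal/mol. With the other solvent, going from the gas phase to a conductor-like polarizable continuum model of toluene at B3LYP-D3(BJ)/def2-SVP, in electronic energy, moves the barrier, counted from the reactant at its lowest located minimum, by 0.9 kcal/mol, which counts as about the same, and going from the gas phase to the SMD (solvation model based on density) continuum model of toluene at B3LYP-D3(BJ)/def2-SVP, in electronic energy, moves the barrier, counted from the reactant at its lowest located minimum, by 0.9 kcal/mol, which counts as about the same.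

Where the step leads is the remaining question. The step has a reaction energy of -32.7 kcal/mol in electronic energy between the minima at the two ends of the path at ωB97M-V/def2-TZVP//B3LYP-D3(BJ)/def2-SVP in the gas phase. The path also carries a reaction energy of -31.6 kcal/mol in electronic energy between the minima at the two ends of the path at B3LYP-D3(BJ)/def2-SVP in the gas phase. The two sides show a reaction energy of -33.1 kcal/mol in electronic energy between the separate, relaxed molecules of the two sides at ωB97M-V/def2-TZVP//B3LYP-D3(BJ)/def2-SVP in the gas phase. The blind forecast of -40.0 kcal/mol for the reaction energy in electronic energy between the separate, relaxed molecules of the two sides at ωB97M-V/def2-TZVP//B3LYP-D3(BJ)/def2-SVP in the gas phase came out 6.9 kcal/mol too low.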